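`CC(C)[C:7]#[N+:9][O-:8].CO[C:5]#[CH:6]>>CO[c:5]1[o:8][n:9][c:7](C(C)C)[cH:6]1`

`CC(C)[C:7]#[N+:9][O-:8].c1csc([C:5]#[CH:6])c1>>CC(C)[c:7]1[n:9][o:8][c:5](-c2cccs2)[cH:6]1`

One class holds both reactions shown: taken from left to right as drawn, either one is a 1,3-dipolar cycloaddition of a nitrile oxide to an alkyne.

The one change between the two reactions is the group on C5: a methoxy group in the methoxy member, a 2-thienyl group in the 2-thienyl member. On the left-hand side of each reaction stand two molecules. One is the same in both members: the nitrile oxide, with an isopropyl group on C7, C7 triple-bonded to N9, and N9 bonded to O8, a formal plus charge on N9 and a formal minus charge on O8. The other is a terminal alkyne, with C5 triple-bonded to C6 and a hydrogen on C6. On the right-hand side stands one molecule, an isoxazole: a ring of five atoms, running O8, N9, C7, C6, C5. Two bonds are new there, C7-C6 and O8-C5. The triple bonds C7-N9 and C6-C5 are gone: each is a ring bond on the right-hand side, where the formal charges are gone too. The changed group sits directly on C5, an atom whose bonds change, on both sides: on an alkyne carbon on the left, and on the ring carbon bonded to O8 and C6 on the right. The methoxy group is attached through its oxygen, the 2-thienyl group through a ring carbon beside sulfur.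

Reaction energies are ranked with their signs, the more negative being the lower, and not ranked at 1.0 kcal/mol or less apart; either member's reaction energy is a difference between the separate, relaxed molecules of the two sides: right-hand side less left-hand side; the reaction energies compared are electronic ones, for the gas phase; reactants and products keep the structures optimised at B3LYP-D3(BJ)/def2-SVP, at whichever level their energy is computed. The methoxy member's reaction energy at B3LYP-D3(BJ)/def2-SVP amounts to -90.9 kcal/mol, the 2-thienyl member's to -82.1 kcal/mol; the difference comes to 8.8 kcal/mol, and the lower value belongs to the methoxy member. The methoxy member has a reaction energy of -85.1 kcal/mol at B3LYP-D3(BJ)/def2-TZVP, the 2-thienyl member one of -76.2 kcal/mol; the two differ by 8.9 kcal/mol, with the methoxy member the lower. Run the 2-thienyl member's reaction forwards and the methoxy member's backwards, on paper: the energy of that exchange is the 2-thienyl member's reaction energy less the methoxy member's. The methoxy member's reaction energy shifts by +5.8 kcal/mol between B3LYP-D3(BJ)/def2-SVP and B3LYP-D3(BJ)/def2-TZVP; the 2-thienyl member's shifts by +5.9 kcal/mol; with its sign, the difference is +8.8 kcal/mol before and +8.9 kcal/mol after the change, 0.1 kcal/mol apart. From 172 reactions of this class 245 pairs were formed and counted: the median sizes are 6.1 kcal/mol for the shift of a reaction energy and 0.4 kcal/mol for the change of a difference; in eight pairs out of ten the change stays at 0.9 kcal/mol or less; a lower member can be named at B3LYP-D3(BJ)/def2-SVP in 156 pairs: at B3LYP-D3(BJ)/def2-TZVP the same member is lower in 144, the other in none, and the call is too close in 12; the pairs counted for the class include this pair. For a pair of the class that was not counted, the difference at B3LYP-D3(BJ)/def2-TZVP can be put equal to the one at B3LYP-D3(BJ)/def2-SVP, a rule that is off by 0.9 kcal/mol or less eight times out of ten; the lower member stays the lower in 144 of 156 pairs that can be ranked; a difference changes by 0.4 kcal/mol in the median, a reaction energy on its own shifts by 6.1 kcal/mol: at least twice as much; the accuracy of either level is not what these counts test. Carried over unchanged, this pair's difference would be off by 0.1 kcal/mol, within the 0.9 kcal/mol allowed; the ranking is the same both times: the methoxy member lies lower at B3LYP-D3(BJ)/def2-SVP and at B3LYP-D3(BJ)/def2-TZVP.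

How often such an estimate holds was counted on some computed cases of the class; for further cases it may hold less often.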